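I look at `C[C@@H:2]1[C:8](C(F)(F)F)=[CH:1][CH2:4][S:3]1(=O)=O`. The ring has five atoms. S3 carries two oxygens and is bonded to C2 and C4. C2 bears a methyl group and one hydrogen. C8, next to it, bears the trifluoromethyl group and is double-bonded to C1. C1 is joined to C4, a methylene end with two hydrogens. So both substituents sit on the C2 side of the ring, and C4 has none.

What has to change? Written for the E-alkene, the reaction is `C[C@@H:2]1[C:8](C(F)(F)F)=[CH:1][CH2:4][S:3]1(=O)=O>>C/[CH:2]=[C:8](/C(F)(F)F)[CH:1]=[CH2:4].O=[S:3]=O`. C2-S3 breaks. C4-S3 breaks. Sulfur dioxide leaves. C2-C8 rises to a double bond. C1-C4 rises to a double bond. C8-C1 drops to a single bond. I end with a diene.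

Both paths change these same bonds. They part at the new double bond between C2 and C8. One path gives the E-alkene, `C=C/C(=C\C)C(F)(F)F`, with the methyl trans to the trifluoromethyl group. The other gives the Z-alkene, `C=C/C(=C/C)C(F)(F)F`, with the methyl cis to that group.

What would separate them? The forecaster pictured the methyl on C2 swinging inward or outward as the ring opens. An inward swing would lead to the E-alkene and would push the methyl into the interior of the forming diene. There it would meet the inner hydrogen on C4. An outward swing would lead to the Z-alkene and would spare that contact. Its price would be a methyl cis to the trifluoromethyl group, a penalty expected to grow as C2-C8 gained double-bond character. The forecaster judged that the Z-alkene path would have the lower barrier. It reasoned that the trifluoromethyl group would erode the margin.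

Energies are given in electronic energy at ωB97M-V/def2-TZVP//B3LYP-D3(BJ)/def2-SVP in the gas phase, unless something else is named, and a barrier is counted from the reactant at its lowest located minimum. The blind forecast that the Z-alkene path would have the lower barrier holds: the barrier in electronic energy above the reactant at its lowest located minimum at ωB97M-V/def2-TZVP//B3LYP-D3(BJ)/def2-SVP in the gas phase on the E-alkene path, 38.1 kcal/mol, is higher than that on the Z-alkene path, 33.5 kcal/mol. As to the margin, the blind forecast of 2.0 kcal/mol for the gap by which the Z-alkene path would lie below the other, both barriers taken in electronic energy above the reactant at its lowest located minimum at ωB97M-V/def2-TZVP//B3LYP-D3(BJ)/def2-SVP in the gas phase, came out 2.6 kcal/mol too small.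

Where do I stand now? The Z-alkene path is favoured over the E-alkene path, of the paths computed. In numbers, the barrier in electronic energy above the reactant at its lowest located minimum at ωB97M-V/def2-TZVP//B3LYP-D3(BJ)/def2-SVP in the gas phase of the Z-alkene path lies 4.6 kcal/mol below that of the E-alkene path.

Next I go to the transition states. Bond orders are Wiberg bond orders in the IAO basis, at B3LYP-D3(BJ)/def2-SVP. I start with the E-alkene path and look at the two bonds to sulfur. They show lengths of 2.34 Å for C2-S3 and 2.40 Å for C4-S3 at the E-alkene transition state. Now I turn to the Z-alkene path, where the same two bonds show lengths of 2.32 Å for C2-S3 and 2.35 Å for C4-S3 at the Z-alkene transition state. At the Z-alkene transition state, C4-S3 and C2-S3 are about equally far along.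

Now I set the two saddle points side by side, one bond at a time. I take C4-S3 here: C4-S3 at the Z-alkene transition state, 2.35 Å, is shorter than that bond at the E-alkene transition state, 2.40 Å. I ask next about the remaining measures of progress. The two paths are about the same in the C2-S3 distance, the mean share of their change in bond order that the two breaking bonds have made and the synchronicity, all at the transition state. And where on the way does each saddle point stand? The transition state is central in both paths.

What about the end of each path, with the diene and sulfur dioxide apart? The reaction energy in electronic energy between the separate, relaxed molecules of the two sides at ωB97M-V/def2-TZVP//B3LYP-D3(BJ)/def2-SVP in the gas phase on the E-alkene path, 17.4 kcal/mol, is lower than that on the Z-alkene path, 19.5 kcal/mol.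

One check remains: the barriers at the level of the geometries. The barrier in electronic energy above the reactant at its lowest located minimum at B3LYP-D3(BJ)/def2-SVP in the gas phase on the Z-alkene path, 20.4 kcal/mol, is lower than that on the E-alkene path, 23.8 kcal/mol.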